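`C=C[CH2:4][CH2:9][O:6][C:8](C(F)(F)F)=[O:2]>>C=C[CH:4]=[CH2:9].FC(F)(F)[C:8](=[O:6])[OH:2]`

`CC(C)(C)[CH2:4][CH2:9][O:6][C:8](C(F)(F)F)=[O:2]>>CC(C)(C)[CH:4]=[CH2:9].FC(F)(F)[C:8](=[O:6])[OH:2]`

The two reactions shown share their class: either one, taken from left to right as drawn, is an ester pyrolysis (syn elimination of an acid from a carboxylic or carbonic ester).

Both reactions start from an ester of the same acid, with a trifluoromethyl group on the carbonyl carbon C8, and both end with that acid free. The left-hand side of each holds one molecule: the ester, in which O6 links C8 to the chain at C9, with C4 next along the chain and H4 on C4. The right-hand side of each holds two molecules: the acid and a hydrocarbon. The but-3-enyl member gives a diene, and the 3,3-dimethylbutyl member gives an alkene with one double bond. Across both reactions the bond changes are the same. H4-O2 forms, while H4-C4 and C9-O6 break. C4-C9 rises to a double bond. In the acid part, O6-C8 rises to a double bond and C8-O2 drops to a single bond. The one changed group sits directly on C4, an atom whose bonds change. In the but-3-enyl member it is an ethenyl group, and in the 3,3-dimethylbutyl member a tert-butyl group. On the right-hand side it remains on C4, now a carbon of the new double bond, and the acid carries no part of it.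

Structures are not part of the comparison: reactants and products are those optimised at B3LYP-D3(BJ)/def2-SVP for both levels; for both members the reaction energy is taken between the separate, relaxed molecules of the two sides, right-hand side less left-hand side; reaction energies are ranked with their signs, the more negative being the lower, and not ranked at 1.0 kcal/mol or less apart; only the level changes; the reaction energies stay electronic and in the gas phase.

The but-3-enyl member's reaction energy at B3LYP/def2-SVP amounts to 12.4 kcal/mol, the 3,3-dimethylbutyl member's to 17.0 kcal/mol; the two differ by 4.6 kcal/mol, with the but-3-enyl member the lower.

The but-3-enyl member has a reaction energy of 17.3 kcal/mol at B3LYP-D3(BJ)/def2-SVP, the 3,3-dimethylbutyl member one of 22.2 kcal/mol; the difference comes to 4.9 kcal/mol, and the lower value belongs to the but-3-enyl member.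

The difference, the 3,3-dimethylbutyl member's reaction energy less the but-3-enyl member's, is itself a reaction energy: that of a formal exchange, the 3,3-dimethylbutyl member's reaction run forwards and the but-3-enyl member's run backwards.

From B3LYP/def2-SVP to B3LYP-D3(BJ)/def2-SVP, +4.9 kcal/mol is the shift of the but-3-enyl member's reaction energy and +5.2 kcal/mol that of the 3,3-dimethylbutyl member's; the difference between the two changes by 0.3 kcal/mol, from +4.6 kcal/mol to +4.9 kcal/mol.

For 156 pairs from 168 reactions of the class, the median sizes are 4.5 kcal/mol for the shift of a reaction energy and 0.3 kcal/mol for the change of a difference; in eight pairs out of ten the change stays at 1.0 kcal/mol or less; a lower member can be named at B3LYP/def2-SVP in 85 pairs: at B3LYP-D3(BJ)/def2-SVP the same member is lower in 77, the other in none, and the call is too close in 8; this pair is part of that count.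

For a pair of the class that was not counted, take the difference at B3LYP-D3(BJ)/def2-SVP to be its value at B3LYP/def2-SVP: within 1.0 kcal/mol of that value eight times out of ten; of the 85 ranked pairs the ranking survives in 77; for a single reaction energy the median shift is 4.5 kcal/mol, two times the difference's 0.3 kcal/mol or more; the 1.0 kcal/mol reflects how the differences scatter, not how accurate either level is.

Carried over unchanged, this pair's difference would be off by 0.3 kcal/mol, within the 1.0 kcal/mol allowed; the but-3-enyl member stays the lower member, at B3LYP/def2-SVP and at B3LYP-D3(BJ)/def2-SVP.

How often such an estimate holds was counted on some computed cases of the class; for further cases it may hold less often.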